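Picture yourself in the forecaster's seat. What could it see? The drawn reactant `C=[C:5]1[C:9](O)=[CH:4][NH:3]1`, the drawn product `[H]/[N:3]=[CH:4]/[C:9](O)=[C:5]=C`, and the list of bonds that change. What could it not see? Any energy, any length, any bond order from the calculation.

Read the drawing with me. The reactant is a ring of four atoms: N3, C4, C9 and C5. C5 carries a methylene group outside the ring, C9 carries the hydroxy group, and N3 carries a hydrogen. N3-C5 breaks, and with that the ring is open. C9-C5 rises to a double bond, which makes C5 the middle carbon of an allene. C9-C4 drops to a single bond. N3-C4 rises to a double bond, and you have an imine.

How did the forecaster get from there to a barrier? The forecaster pictured a four-electron ring opening of the cyclobutene type. It reasoned that the tension of the small ring should favour cleavage. It also reasoned that the lone pair on nitrogen would feed into the developing pi system and should bring the barrier down relative to an all-carbon ring. On the other side, the forecaster argued that the cumulated double bonds of the product would take back part of the driving force. The hydroxy group was thought to count for little, since the forecaster judged that it stands on no breaking atom. Weighing these, it guessed a barrier somewhat under that of the cyclobutene opening. The breaking bond should be stretched beyond a single bond yet still short of broken. The transition state was expected to be central.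

Now the calculation, starting with geometry. The optimised structures show N3-C5 measuring 1.46 Å at the reactant end of the path and N3-C5 measuring 1.98 Å at the transition state. On this distance, the forecast of 2.10 Å for N3-C5 came out 0.12 Å too long, which counts as a hit. The saddle point, where the reacting atoms form a ring of four atoms, has a single imaginary frequency of 686i cm-1.

How far have the bonds come there? A word on terms: by bond order is meant the Wiberg bond order in the IAO basis, by charge the IAO charge, at B3LYP-D3(BJ)/def2-SVP. The breaking bond shows a bond order of 0.55 for N3-C5 at the transition state, and N3-C5 has made 50% of its change in bond order. Around the ring you find a bond order of 1.37 for C9-C5, a bond order of 1.32 for C9-C4 and a bond order of 1.48 for N3-C4. Along the path the bonds change in one stage. The blind forecast that the transition state would be central holds: the transition state is central.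

What of the energies? Note the convention: unless something else is named, an energy here is an electronic energy at ωB97M-V/def2-TZVP on geometries from B3LYP-D3(BJ)/def2-SVP in the gas phase, and a barrier is counted from the minimum at the reactant end of the path. From end to end the calculation finds a reaction energy of -4.5 kcal/mol in electronic energy between the minima at the two ends of the path at ωB97M-V/def2-TZVP//B3LYP-D3(BJ)/def2-SVP in the gas phase. And how high is the climb? You get a barrier in electronic energy above the minimum at the reactant end of the path at B3LYP-D3(BJ)/def2-SVP in the gas phase that comes to 31.2 kcal/mol. A second functional yields a barrier in electronic energy above the minimum at the reactant end of the path at M06-2X/def2-TZVP//B3LYP-D3(BJ)/def2-SVP in the gas phase that comes to 34.9 kcal/mol. The third result is a barrier in electronic energy above the minimum at the reactant end of the path at ωB97M-V/def2-TZVP//B3LYP-D3(BJ)/def2-SVP in the gas phase that comes to 34.1 kcal/mol. As to that height, the blind forecast of 32.0 kcal/mol for the barrier in electronic energy above the minimum at the reactant end of the path at ωB97M-V/def2-TZVP//B3LYP-D3(BJ)/def2-SVP in the gas phase came out 2.1 kcal/mol too low.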